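`CC(C)/[CH:5]=[S+:9]/[O-:2].CS(=O)(=O)/[CH:6]=[CH:3]/C`

Let us start with what we can read off the board. C5 of the three-atom unit carries an isopropyl group, and C5 is bonded to S9, which carries O2. On the alkene, C3 carries a methyl group and C6 carries the group we are changing. We draw the methylsulfonyl member as `CC(C)/[CH:5]=[S+:9]/[O-:2].CS(=O)(=O)/[CH:6]=[CH:3]/C>>CC(C)[C@@H:5]1[S:9][O:2][C@H:3](C)[C@H:6]1S(C)(=O)=O` and the formyl member as `CC(C)/[CH:5]=[S+:9]/[O-:2].C/[CH:3]=[CH:6]/C=O>>CC(C)[C@@H:5]1[S:9][O:2][C@H:3](C)[C@H:6]1C=O`. Everything else on the two drawings is the same. The changed group sits directly on C6, an atom that gains a bond. C5-C6 forms, O2-C3 forms, and a ring of five atoms closes.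

What would one expect from the structures alone? The forecaster reasoned that the outcome would depend on how strongly each group made the alkene electron-poor at C6, but it probably mistook the site, since such groups make the far carbon, C3, the electron-poor end. It thought the formyl group would pull electron density through the pi system. It expected the methylsulfonyl group to act mainly inductively, with a smaller effect on the empty orbital. The forecaster expected the compact formyl group to leave the isopropyl group on C5 undisturbed. It expected the tetrahedral methylsulfonyl group to press on that isopropyl group and add energy to the transition state. The forecaster concluded that the formyl member would have the lower barrier; it guessed a definite gap as well.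

Unless something else is named, an energy here is an electronic energy at ωB97M-V/def2-TZVP on geometries from B3LYP-D3(BJ)/def2-SVP in the gas phase, and a barrier is counted from the separated molecules. On the order of the two barriers: the blind forecast that the formyl member would have the lower barrier does not hold: the barrier in electronic energy above the separated molecules at ωB97M-V/def2-TZVP//B3LYP-D3(BJ)/def2-SVP in the gas phase for the formyl member, 15.7 kcal/mol, is higher than that for the methylsulfonyl member, 14.2 kcal/mol. In the calculation, the barrier in electronic energy above the separated molecules at ωB97M-V/def2-TZVP//B3LYP-D3(BJ)/def2-SVP in the gas phase of the methylsulfonyl member lies 1.5 kcal/mol below that of the formyl member. As for the size of the gap, the blind forecast of 2.0 kcal/mol for the gap by which the formyl member would lie below the other, both barriers taken in electronic energy above the separated molecules at ωB97M-V/def2-TZVP//B3LYP-D3(BJ)/def2-SVP in the gas phase, came out 3.5 kcal/mol too large.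

Now we look at the two transition states. Both are exo, with the reacting atoms in a ring of five atoms, and in the formyl one the carbonyl group is turned s-trans to the reacting C3-C6 double bond. We ask about the bonds that touch the changed position: C5-C6 at C6 itself, then O2-C3 at its neighbour C3. By bond order is meant the Wiberg bond order in the IAO basis, at B3LYP-D3(BJ)/def2-SVP. Side by side on the board, the two members are about the same in the C5-C6 distance, the O2-C3 distance, the mean share of their change in bond order that the two forming bonds have made and the synchronicity, all at the transition state. Placed along the path, the transition state is early in both members.

We move to the end of the step, with the ring of five atoms closed, where the reaction energy in electronic energy between the separate, relaxed molecules of the two sides at ωB97M-V/def2-TZVP//B3LYP-D3(BJ)/def2-SVP in the gas phase for the formyl member, -33.6 kcal/mol, is higher than that for the methylsulfonyl member, -38.8 kcal/mol. The calculation also has a second pair of barriers, where the barrier in electronic energy above the separated molecules at B3LYP-D3(BJ)/def2-SVP in the gas phase for the formyl member, 4.1 kcal/mol, is higher than that for the methylsulfonyl member, -0.2 kcal/mol.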